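`[O:2]=[CH2:7].C[C:1](=[C:5]=N)[CH3:8]`

Let us draw the ring in which the bonds change: C5, C1, C8, H8, O2, C7, and back to C5. At the saddle point the reacting atoms form a ring of six atoms, and every bond we need to talk about lies on it.

On one side we have `[O:2]=[CH2:7]`, on the other `C[C:1](=[C:5]=N)[CH3:8]`. C7 of the carbonyl partner meets C5, the central carbon of the cumulated unit, and C7-C5 forms. At the other end of the carbonyl group O2 takes the hydrogen from the methyl carbon: O2-H8 forms, and C8-H8 breaks. Inside the skeleton, C5-C1 drops to a single bond, C1-C8 rises to a double bond, and C7-O2 drops to a single bond. What we end up with is `[H]/N=[C:5](\[CH2:7][OH:2])[C:1](C)=[CH2:8]`, a hydroxymethyl group on the imine carbon and a new terminal methylene at C8.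

Now we need an energy, and with it a convention: the level is B3LYP-D3(BJ)/def2-SVP in the gas phase and the energies are given in electronic energy, unless something else is named; a barrier is counted from the separated molecules. The saddle point and its neighbouring minima are optimised there; every other level is a single point on those structures.

How high is the barrier at the geometry's own level? We get a 21.3 kcal/mol barrier in electronic energy above the separated molecules at B3LYP-D3(BJ)/def2-SVP in the gas phase.

What do the other levels say of this same step? We take them one by one. Next on the board is a 26.3 kcal/mol barrier in electronic energy above the separated molecules at B3LYP/def2-SVP//B3LYP-D3(BJ)/def2-SVP in the gas phase. Below that we write a 27.4 kcal/mol barrier in electronic energy above the separated molecules at M06-2X/def2-TZVP//B3LYP-D3(BJ)/def2-SVP in the gas phase. The fourth entry is a 27.5 kcal/mol barrier in electronic energy above the separated molecules at ωB97M-V/def2-TZVP//B3LYP-D3(BJ)/def2-SVP in the gas phase.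

How far does each of these stand from the starting value? We keep the same order. For the second entry, in electronic energy in the gas phase, the change from B3LYP-D3(BJ)/def2-SVP to B3LYP/def2-SVP//B3LYP-D3(BJ)/def2-SVP raises the barrier, counted from the separated molecules, by 5.0 kcal/mol. For the third, in electronic energy in the gas phase, the change from B3LYP-D3(BJ)/def2-SVP to M06-2X/def2-TZVP//B3LYP-D3(BJ)/def2-SVP raises the barrier, counted from the separated molecules, by 6.1 kcal/mol. For the fourth, in electronic energy in the gas phase, the change from B3LYP-D3(BJ)/def2-SVP to ωB97M-V/def2-TZVP//B3LYP-D3(BJ)/def2-SVP raises the barrier, counted from the separated molecules, by 6.3 kcal/mol.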